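Start with what sits on the reacting atoms in the drawing: `CN(C)C(=O)[N-:4]/[N+:2](C)=[N:3]/C.C[C:1]#[CH:8]>>CN(C)C(=O)[N:4]1[N:2](C)[N:3](C)[C:1](C)=[CH:8]1`. In the open-chain partner, N3 and N2 each bear a methyl group, and N4 bears a carbonyl group that ends in a dimethylamino group. N2 carries the formal positive charge and N4 the formal negative charge. In the alkyne, C1 bears a methyl group and C8 a hydrogen.

The step drawn here, read from left to right, is a 1,3-dipolar cycloaddition of an azimine to an alkyne.

What must change can be read from the two sides of the arrow. Two bonds form, N3-C1 and N4-C8. N3-N2 drops to a single bond, and C1-C8 goes from a triple to a double bond. The product holds a ring of five atoms: N4, N2, N3, C1 and C8.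

How high is the barrier to this change, and is there one number for it? The drawing leaves both open. What follows is electronic energy at ωB97M-V/def2-TZVP on geometries from B3LYP-D3(BJ)/def2-SVP in the gas phase wherever nothing else is named, with each barrier counted from the separated molecules. On that footing the saddle point carries a 17.1 kcal/mol barrier in electronic energy above the separated molecules at ωB97M-V/def2-TZVP//B3LYP-D3(BJ)/def2-SVP in the gas phase.

What becomes of that height when the kind of energy changes? Zero-point energy comes in first, and the calculation arrives at an 18.7 kcal/mol barrier in electronic energy with zero-point energy above the separated molecules at ωB97M-V/def2-TZVP//B3LYP-D3(BJ)/def2-SVP in the gas phase. The enthalpy of activation is the difference in enthalpy between the transition state and the reactants, which is the electronic energy plus the zero-point, thermal and pressure-volume terms. For this kind of energy the saddle point has a 17.8 kcal/mol barrier in enthalpy above the separated molecules at ωB97M-V/def2-TZVP//B3LYP-D3(BJ)/def2-SVP in the gas phase. Free energy is next, and its harmonic form brings a 31.2 kcal/mol barrier in free energy (harmonic, 1 atm) above the separated molecules at ωB97M-V/def2-TZVP//B3LYP-D3(BJ)/def2-SVP in the gas phase. Treating the low modes after Grimme brings a 31.1 kcal/mol barrier in free energy (low modes after Grimme, 1 atm) above the separated molecules at ωB97M-V/def2-TZVP//B3LYP-D3(BJ)/def2-SVP in the gas phase. Passing to the other standard state brings a 29.3 kcal/mol barrier in free energy (harmonic, 1 M) above the separated molecules at ωB97M-V/def2-TZVP//B3LYP-D3(BJ)/def2-SVP in the gas phase with harmonic modes. With the low modes after Grimme, that standard state brings a 29.2 kcal/mol barrier in free energy (low modes after Grimme, 1 M) above the separated molecules at ωB97M-V/def2-TZVP//B3LYP-D3(BJ)/def2-SVP in the gas phase.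

What happens to the height when the geometries stay and the level of theory is exchanged? The barrier in electronic energy above the separated molecules in the gas phase, always with the saddle point and the minima on both sides as optimised at B3LYP-D3(BJ)/def2-SVP, comes to 11.6 kcal/mol at B3LYP-D3(BJ)/def2-SVP, 19.2 kcal/mol at B3LYP/6-31G(d), 10.5 kcal/mol at PBE0-D3(BJ)/def2-SVP, 16.9 kcal/mol at ωB97X-D/6-311+G(d,p) and 17.1 kcal/mol at ωB97M-V/def2-TZVP. Against the level that supplied the geometries, going from B3LYP-D3(BJ)/def2-SVP to B3LYP/6-31G(d)//B3LYP-D3(BJ)/def2-SVP, in electronic energy in the gas phase, raises the barrier, counted from the separated molecules, by 7.6 kcal/mol. In the same comparison, going from B3LYP-D3(BJ)/def2-SVP to PBE0-D3(BJ)/def2-SVP//B3LYP-D3(BJ)/def2-SVP, in electronic energy in the gas phase, lowers the barrier, counted from the separated molecules, by 1.1 kcal/mol. The third comparison runs alike: going from B3LYP-D3(BJ)/def2-SVP to ωB97X-D/6-311+G(d,p)//B3LYP-D3(BJ)/def2-SVP, in electronic energy in the gas phase, raises the barrier, counted from the separated molecules, by 5.4 kcal/mol.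

What does a surrounding continuum do to the barrier? Going from the gas phase to a conductor-like polarizable continuum model of acetonitrile at B3LYP-D3(BJ)/def2-SVP, in electronic energy, raises the barrier, counted from the separated molecules, by 4.0 kcal/mol, and going from the gas phase to the SMD (solvation model based on density) continuum model of acetonitrile at B3LYP-D3(BJ)/def2-SVP, in electronic energy, raises the barrier, counted from the separated molecules, by 3.3 kcal/mol. For the other solvent, going from the gas phase to a conductor-like polarizable continuum model of toluene at B3LYP-D3(BJ)/def2-SVP, in electronic energy, raises the barrier, counted from the separated molecules, by 2.3 kcal/mol, and going from the gas phase to the SMD (solvation model based on density) continuum model of toluene at B3LYP-D3(BJ)/def2-SVP, in electronic energy, raises the barrier, counted from the separated molecules, by 1.4 kcal/mol.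

Where does the step lead? The step has a reaction energy in electronic energy between the minima at the two ends of the path at B3LYP-D3(BJ)/def2-SVP in the gas phase that comes to -41.2 kcal/mol. The path shows a reaction energy in electronic energy between the minima at the two ends of the path at ωB97M-V/def2-TZVP//B3LYP-D3(BJ)/def2-SVP in the gas phase that comes to -43.2 kcal/mol.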